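The bonds to make in `O=[C:9]=[C:3](Cl)Cl.FC(F)(F)[C:5]#[C:1]C1OCCO1>>O=[C:9]1[C:3](Cl)(Cl)[C:5](C(F)(F)F)=[C:1]1C1OCCO1` are C3-C5 and C9-C1. The drawing shows nothing that has to break outright. C3-C9 drops to a single bond, and C1-C5, a triple bond on the left, stands as a double bond on the right.

Reading the structures the way I read any pair of reagents, I see C3 carrying two chlorines and bonded to the carbonyl carbon C9. On the alkyne, C5 carries the trifluoromethyl group and C1 carries the dioxolane ring. The product has a four-membered ring, with the carbonyl on C9 and both chlorines still on C3.

As drawn, from left to right, this step is a [2+2] cycloaddition of a ketene with an alkyne to a cyclobutenone.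

A chemist planning around this step wants one figure, the barrier, and a barrier always belongs to some level. How high is it here? How far apart do the figures for this one saddle point lie from level to level? And what does the whole step release, level by level?

The saddle point and the minima on both sides were optimised at B3LYP-D3(BJ)/def2-SVP, and every other level here is a single point on those geometries. Unless something else is named, barriers are counted from the separated molecules and given in electronic energy, in the gas phase, at B3LYP-D3(BJ)/def2-SVP.

The optimisation itself delivers a 12.0 kcal/mol barrier in electronic energy above the separated molecules at B3LYP-D3(BJ)/def2-SVP in the gas phase. Our first single point gives a 21.8 kcal/mol barrier in electronic energy above the separated molecules at B3LYP/def2-SVP//B3LYP-D3(BJ)/def2-SVP in the gas phase. Next in line stands a 22.2 kcal/mol barrier in electronic energy above the separated molecules at M06-2X/def2-TZVP//B3LYP-D3(BJ)/def2-SVP in the gas phase. The last single point comes to a 20.4 kcal/mol barrier in electronic energy above the separated molecules at ωB97X-D/6-311+G(d,p)//B3LYP-D3(BJ)/def2-SVP in the gas phase.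

Now the other end of the step, the product against the two starting molecules. The optimised structures yield a -61.2 kcal/mol reaction energy in electronic energy between the separate, relaxed molecules of the two sides at B3LYP-D3(BJ)/def2-SVP in the gas phase. The first single point comes out at a -53.2 kcal/mol reaction energy in electronic energy between the separate, relaxed molecules of the two sides at B3LYP/def2-SVP//B3LYP-D3(BJ)/def2-SVP in the gas phase. The next entry is a -53.4 kcal/mol reaction energy in electronic energy between the separate, relaxed molecules of the two sides at M06-2X/def2-TZVP//B3LYP-D3(BJ)/def2-SVP in the gas phase. The last one is a -60.9 kcal/mol reaction energy in electronic energy between the separate, relaxed molecules of the two sides at ωB97X-D/6-311+G(d,p)//B3LYP-D3(BJ)/def2-SVP in the gas phase.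

That leaves the gaps between the barriers, each set against the level of the geometry and taken in the same order as before. The dispersion term is the place to begin. At B3LYP-D3(BJ)/def2-SVP, in electronic energy, the D3(BJ) dispersion term lowers the barrier, counted from the separated molecules, by 9.8 kcal/mol. Then the next single point goes beside the optimised level: from B3LYP-D3(BJ)/def2-SVP to M06-2X/def2-TZVP//B3LYP-D3(BJ)/def2-SVP the barrier, counted from the separated molecules, rises by 10.2 kcal/mol; both barriers are in electronic energy in the gas phase. Last of all comes the final single point: from B3LYP-D3(BJ)/def2-SVP to ωB97X-D/6-311+G(d,p)//B3LYP-D3(BJ)/def2-SVP the barrier, counted from the separated molecules, rises by 8.4 kcal/mol; both barriers are in electronic energy in the gas phase.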